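What do the drawn structures alone tell us? One partner is `[CH:6]#[N+:7][O-:8]`, three heavy atoms in a row: C6 carries one hydrogen, N7 bears the formal positive charge, O8 the formal negative one. The other is `O=C(Oc1ccccc1)[CH:2]=[CH2:4]`, an alkene whose C2 carries the phenyl ester group through its carbonyl carbon, while C4 is an unsubstituted methylene end. The product is `O=C(Oc1ccccc1)[C@@H:2]1[CH:6]=[N:7][O:8][CH2:4]1`, a ring of five atoms in which C2 still holds the ester group and now sits next to C6, and C4 sits next to O8.

The list of changes can be read from that. C6-C2 forms and O8-C4 forms. C6-N7, drawn triple at the start, drops to a double bond. C2-C4 drops to a single bond. The formal charges on N7 and O8 are gone in the product.

That leaves open what a drawing cannot say. How high is the climb? Where on the path does the transition state lie? How far have the two new bonds come there, and does the path pause anywhere on the way?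

Two conventions have to be fixed before any number is worth reading. For the energies, the level is B3LYP-D3(BJ)/def2-SVP in the gas phase and the energies are given in electronic energy, unless something else is named; a barrier is counted from the complex of the two partners. For the bonds, the bond orders are of Wiberg's kind, in the IAO basis.

Now to the path, from the reactant end. The thing to look at on the way up is the pair of gaps between the partners, carbon to carbon and oxygen to carbon: at 23% of the stretch of the path in which the bonds change the electronic energy at B3LYP-D3(BJ)/def2-SVP in the gas phase is 13.5 kcal/mol above the complex of the two partners, with C6-C2 at 2.40 Å (bond order 0.14), O8-C4 at 2.36 Å (0.15).

Where, then, is the top? According to the calculation, the transition state lies at 37% of the stretch of the path in which the bonds change. The reacting atoms form a ring of five atoms there, with the acrylate in its s-trans shape. How is that position to be judged against the bond changes themselves? By that measure, judged by how far the bond changes have come, the transition state is early. And which of the two new bonds has come further at that point? Here C6-C2 and O8-C4 are about equally far along at the transition state.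

What does the top cost? The path's own level gives a 15.6 kcal/mol barrier in electronic energy above the complex of the two partners at B3LYP-D3(BJ)/def2-SVP in the gas phase. A sceptic asks for a second opinion on the same geometry, and the single-point energy yields a 17.6 kcal/mol barrier in electronic energy above the complex of the two partners at ωB97M-V/def2-TZVP//B3LYP-D3(BJ)/def2-SVP in the gas phase.

Is there a resting place beyond the top, an intermediate with one bond made and the other still open? On this the computed profile is plain: the path runs in one stage.

What remains is to look at the product side, again at the two closing contacts and at the energy relative to the starting complex: at 75% of the stretch of the path in which the bonds change the electronic energy at B3LYP-D3(BJ)/def2-SVP in the gas phase is 5.6 kcal/mol below the complex of the two partners, with C6-C2 at 1.73 Å (bond order 0.81), O8-C4 at 1.90 Å (0.68).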